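`[CH:1]#[N+:3][NH-:6].CCO[C:2](C)=[CH2:4]`

Notes to self on the ring where the bonds change: at the saddle point the reacting atoms C1, N3, N6, C2 and C4 form a ring of five atoms. The whole step is `[CH:1]#[N+:3][NH-:6].CCO[C:2](C)=[CH2:4]>>CCO[C@@:2]1(C)[NH:6][N:3]=[CH:1][CH2:4]1`. One partner is `[CH:1]#[N+:3][NH-:6]`, a chain of three heavy atoms with a formal plus on N3 and a formal minus on N6. The other partner is `CCO[C:2](C)=[CH2:4]`, where C2 carries the ethoxy group and a methyl group and C4 is the plain methylene end.

Reading the drawn structures: C1-C4 forms and N6-C2 forms, so the nitrogen end of the chain goes to the carbon that bears the ethoxy group. C1-N3 drops to a double bond. C4-C2 drops to a single bond. The product is `CCO[C@]1(C)CC=NN1`, with both formal charges gone.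

What is open? How high is the barrier at the level that found the geometries? What does each further level, taken on those same geometries, give for it, and how much energy is released at each?

Convention for everything below: the level is B3LYP-D3(BJ)/def2-SVP in the gas phase and the energies are given in electronic energy, unless something else is named; a barrier is counted from the separated molecules.

For the geometry's own level the result is a barrier in electronic energy above the separated molecules at B3LYP-D3(BJ)/def2-SVP in the gas phase that comes to 6.0 kcal/mol. Alongside it stands a reaction energy of -62.6 kcal/mol in electronic energy between the separate, relaxed molecules of the two sides at B3LYP-D3(BJ)/def2-SVP in the gas phase.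

Now the level with the dispersion term taken off, where I get a barrier in electronic energy above the separated molecules at B3LYP/def2-SVP//B3LYP-D3(BJ)/def2-SVP in the gas phase that comes to 11.9 kcal/mol. Put as a shift, at B3LYP-D3(BJ)/def2-SVP, in electronic energy, the D3(BJ) dispersion term lowers the barrier, counted from the separated molecules, by 5.9 kcal/mol. The product side there comes with a reaction energy of -56.2 kcal/mol in electronic energy between the separate, relaxed molecules of the two sides at B3LYP/def2-SVP//B3LYP-D3(BJ)/def2-SVP in the gas phase.

Next, the level with the other basis set and the dispersion term kept, which yields a barrier in electronic energy above the separated molecules at B3LYP-D3(BJ)/6-31G(d)//B3LYP-D3(BJ)/def2-SVP in the gas phase that comes to 4.6 kcal/mol. Against the geometry's own level, in electronic energy in the gas phase, the change from B3LYP-D3(BJ)/def2-SVP to B3LYP-D3(BJ)/6-31G(d)//B3LYP-D3(BJ)/def2-SVP lowers the barrier, counted from the separated molecules, by 1.4 kcal/mol.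

On to the remaining levels, one by one. For PBE0-D3(BJ)/def2-SVP, in electronic energy in the gas phase, the change from B3LYP-D3(BJ)/def2-SVP to PBE0-D3(BJ)/def2-SVP//B3LYP-D3(BJ)/def2-SVP moves the barrier, counted from the separated molecules, by 0.1 kcal/mol, which counts as about the same. For ωB97X-D/def2-SVP, in electronic energy in the gas phase, the change from B3LYP-D3(BJ)/def2-SVP to ωB97X-D/def2-SVP//B3LYP-D3(BJ)/def2-SVP raises the barrier, counted from the separated molecules, by 2.7 kcal/mol. Their energies of reaction are a reaction energy of -71.5 kcal/mol in electronic energy between the separate, relaxed molecules of the two sides at PBE0-D3(BJ)/def2-SVP//B3LYP-D3(BJ)/def2-SVP in the gas phase and a reaction energy of -71.3 kcal/mol in electronic energy between the separate, relaxed molecules of the two sides at ωB97X-D/def2-SVP//B3LYP-D3(BJ)/def2-SVP in the gas phase.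

The entry for M06-2X/6-31G(d) is still to come, and on the same geometries the calculation finds a barrier in electronic energy above the separated molecules at M06-2X/6-31G(d)//B3LYP-D3(BJ)/def2-SVP in the gas phase that comes to 7.9 kcal/mol. Here in electronic energy in the gas phase, the change from B3LYP-D3(BJ)/def2-SVP to M06-2X/6-31G(d)//B3LYP-D3(BJ)/def2-SVP raises the barrier, counted from the separated molecules, by 1.9 kcal/mol. To close the entry, it comes with a reaction energy of -72.6 kcal/mol in electronic energy between the separate, relaxed molecules of the two sides at M06-2X/6-31G(d)//B3LYP-D3(BJ)/def2-SVP in the gas phase.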